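`[CH2:1]=[O+:9][O-:2].N#Cc1ccc([CH:5]=[CH2:4])cc1`

What changes in this cycloaddition when the 4-cyanophenyl group on C5 gives way to a tert-butyl group?

Let us begin with what the drawings show. The 4-cyanophenyl member runs as `[CH2:1]=[O+:9][O-:2].N#Cc1ccc([CH:5]=[CH2:4])cc1>>N#Cc1ccc([C@H:5]2[CH2:1][O:9][O:2][CH2:4]2)cc1`. Its alkene, `N#Cc1ccc([CH:5]=[CH2:4])cc1`, has the 4-cyanophenyl group on C5, with the cyano group para to the alkene, and C4 is a methylene end. In the other member the alkene is `CC(C)(C)[CH:5]=[CH2:4]`: a tert-butyl group stands on C5, and C4 is again a methylene end. The partner in both is the carbonyl oxide `[CH2:1]=[O+:9][O-:2]`, with two hydrogens on C1. Two bonds form, C1-C5 and O2-C4, while C1-O9 and C5-C4 each drop to a single bond. The product `N#Cc1ccc([CH:5]2[CH2:1][O:9][O:2][CH2:4]2)cc1` holds a five-membered ring with two adjacent oxygens. The one change sits on C5, an atom that takes up a new bond.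

What could one foresee from this? The forecaster reasoned that the aryl ring would lower the alkene's empty orbital and spread any developing radical or charge at C5 over the ring. It expected the tert-butyl group to delocalize nothing at C5. The forecaster expected the 4-cyanophenyl member to have the lower barrier and it guessed a size for the gap.

Energies are given in electronic energy at ωB97M-V/def2-TZVP//B3LYP-D3(BJ)/def2-SVP in the gas phase, unless something else is named, and a barrier is counted from the separated molecules. On the direction of the effect in the calculation, the blind forecast that the 4-cyanophenyl member would have the lower barrier holds: the barrier in electronic energy above the separated molecules at ωB97M-V/def2-TZVP//B3LYP-D3(BJ)/def2-SVP in the gas phase for the 4-cyanophenyl member, -3.9 kcal/mol, is lower than that for the tert-butyl member, -0.2 kcal/mol. The blind forecast of 3.0 kcal/mol for the gap by which the 4-cyanophenyl member would lie below the other, both barriers taken in electronic energy above the separated molecules at ωB97M-V/def2-TZVP//B3LYP-D3(BJ)/def2-SVP in the gas phase, came out 0.7 kcal/mol too small, which counts as a hit. Going from one member to the other, the barrier in electronic energy above the separated molecules at ωB97M-V/def2-TZVP//B3LYP-D3(BJ)/def2-SVP in the gas phase of the 4-cyanophenyl member lies 3.7 kcal/mol below that of the tert-butyl member.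

Now look at each transition state, both of exo shape. Here by bond order is meant the Wiberg bond order in the IAO basis, by charge the IAO charge, at B3LYP-D3(BJ)/def2-SVP. Take the bonds one at a time. The group stands on C5. The bond to ask about next is C1-C5, and its partner is O2-C4. O2-C4 and C1-C5 are about equally far along at the transition state of the 4-cyanophenyl member, and C1-C5 and O2-C4 are about equally far along at the transition state of the tert-butyl member. Along the path, the transition state is early in both members. The two members are about the same in the share of its change in bond order that C1-C5 has made, the share of its change in bond order that O2-C4 has made, the charge on C1, the charge on O2 and the charge on C5, all at the transition state.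

Next comes C4, the methylene end that meets O2. At this atom, the charge on C4 at the transition state of the tert-butyl member, -0.22 e, is more negative than that at the transition state of the 4-cyanophenyl member, -0.19 e.

Where the step ends, the reaction energy in electronic energy between the separate, relaxed molecules of the two sides at ωB97M-V/def2-TZVP//B3LYP-D3(BJ)/def2-SVP in the gas phase for the tert-butyl member, -70.0 kcal/mol, is lower than that for the 4-cyanophenyl member, -68.7 kcal/mol. Finally, in the calculation, the barrier in electronic energy above the separated molecules at B3LYP-D3(BJ)/def2-SVP in the gas phase for the 4-cyanophenyl member, -7.0 kcal/mol, is lower than that for the tert-butyl member, -3.7 kcal/mol.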